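Which bonds have to be made and broken in `CO/[CH:2]=[CH:4]/[CH:1]=[CH:3]/C.FC[CH:7]=[O:5]>>CO[C@@H:2]1[CH:4]=[CH:1][C@H:3](C)[O:5][C@H:7]1CF`? Two bonds form, C2-C7 and C3-O5. No bond breaks outright. C2-C4, C1-C3 and C7-O5 each drop to a single bond, and C4-C1 rises to a double bond. You can read this off the drawing, and the substituents too: the methoxy group stands on C2, the methyl group on C3 and the fluoromethyl group on C7. In the product, C2, C4, C1, C3, O5 and C7 make up a ring of six atoms. The step drawn here, read from left to right, is a hetero-Diels-Alder reaction of a diene with a heterodienophile.

Now to the calculation. The saddle point and the minima on both sides were optimised at B3LYP-D3(BJ)/def2-SVP. At that saddle point the reacting atoms form a ring of six atoms, and the shape is exo. Every other level you meet today is a single point on those geometries. So what are your questions? How high is this one barrier at each level, and how far does the number differ from level to level? Keep one convention in mind: unless something else is named, barriers are counted from the separated molecules and given in electronic energy, in the gas phase, at B3LYP-D3(BJ)/def2-SVP.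

Start with the shifts. Keep the functional of the geometry and change the basis set: what happens? With B3LYP-D3(BJ)/def2-SVP as the reference, B3LYP-D3(BJ)/def2-TZVP//B3LYP-D3(BJ)/def2-SVP gives a barrier, counted from the separated molecules, that is 3.9 kcal/mol higher, in electronic energy in the gas phase. Now swap the functional and keep that basis set. With B3LYP-D3(BJ)/def2-SVP as the reference, M06-2X/def2-TZVP//B3LYP-D3(BJ)/def2-SVP gives a barrier, counted from the separated molecules, that is 5.7 kcal/mol higher, in electronic energy in the gas phase. Swap it again. With B3LYP-D3(BJ)/def2-SVP as the reference, PBE0-D3(BJ)/def2-TZVP//B3LYP-D3(BJ)/def2-SVP gives a barrier, counted from the separated molecules, that is 1.4 kcal/mol higher, in electronic energy in the gas phase. And the remaining level? With B3LYP-D3(BJ)/def2-SVP as the reference, ωB97M-V/def2-TZVP//B3LYP-D3(BJ)/def2-SVP gives a barrier, counted from the separated molecules, that is 5.6 kcal/mol higher, in electronic energy in the gas phase.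

How high, then, is the saddle point at each level? The barrier in electronic energy above the separated molecules in the gas phase, always with the saddle point and the minima on both sides as optimised at B3LYP-D3(BJ)/def2-SVP, comes to 20.2 kcal/mol at B3LYP-D3(BJ)/def2-SVP, 24.1 kcal/mol at B3LYP-D3(BJ)/def2-TZVP, 25.9 kcal/mol at M06-2X/def2-TZVP, 21.6 kcal/mol at PBE0-D3(BJ)/def2-TZVP and 25.8 kcal/mol at ωB97M-V/def2-TZVP.

Now look at the two ends of the path. You start from a reaction energy of -23.7 kcal/mol at B3LYP-D3(BJ)/def2-SVP in the gas phase, in electronic energy, between the separate, relaxed molecules of the two sides. Next, in the same order, comes a reaction energy of -16.7 kcal/mol at B3LYP-D3(BJ)/def2-TZVP//B3LYP-D3(BJ)/def2-SVP in the gas phase, in electronic energy, between the separate, relaxed molecules of the two sides. Then you have a reaction energy of -25.0 kcal/mol at M06-2X/def2-TZVP//B3LYP-D3(BJ)/def2-SVP in the gas phase, in electronic energy, between the separate, relaxed molecules of the two sides. After that stands a reaction energy of -25.6 kcal/mol at PBE0-D3(BJ)/def2-TZVP//B3LYP-D3(BJ)/def2-SVP in the gas phase, in electronic energy, between the separate, relaxed molecules of the two sides. The case closes with a reaction energy of -25.6 kcal/mol at ωB97M-V/def2-TZVP//B3LYP-D3(BJ)/def2-SVP in the gas phase, in electronic energy, between the separate, relaxed molecules of the two sides.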